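What can a person know who has only a drawing? The forecaster saw the reaction as drawn, and it saw which bonds change: `CS(=O)(=O)[N:9]=[N+:2]=[N-:7].CS[C:4]#[CH:5]>>CS[c:4]1[n:9](S(C)(=O)=O)[n:2][n:7][cH:5]1`. What it could see of energies, of distances at the top of the path, of bond orders and of charges was nothing at all. Those have to be asked for one at a time, and each answer has to come from the calculation.

As drawn, from left to right, this step is a 1,3-dipolar cycloaddition of an azide to an alkyne.

Partner A is `CS(=O)(=O)[N:9]=[N+:2]=[N-:7]`, which bears N2, N7 and N9, and partner B is `[CH:5]#[C:4]SC`, which bears C4 and C5.

Read the drawing with care before trusting anything else. In partner A, N9 carries the sulfonyl group, N2 is the middle nitrogen and N7 is the terminal one. In partner B, C4 carries the methylthio group and C5 carries the hydrogen. The new bonds are N9-C4 and N7-C5. The product holds a ring of five atoms, and its sulfonyl and methylthio groups stand on neighbouring ring atoms.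

Which of the two new bonds would lead? The forecaster reasoned that the sulfonyl group would withdraw electrons and make N7 the electrophilic end of the azide. The forecaster expected the methylthio group to push electron density onto C5. It concluded that N7-C5 should be the first contact and should stand much further along at the transition state. The forecaster expected N9-C4 to stay considerably longer, since it would join the less matched atoms. How high would the barrier be? The forecaster reasoned that the match of an electron-poor azide with an electron-rich alkyne should bring the barrier down. It expected the two neighbouring substituents to raise it somewhat. And what would the top of the path look like? The forecaster pictured a central transition state, with one bond advanced and the other still long.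

Now to what can be checked. Is there a saddle point to speak of? The optimised structure has a single imaginary frequency of 374i cm-1. Then the distances, taken one bond at a time. Between the terminal atoms of the two partners the structure has N7-C5 measuring 1.96 Å at the transition state. The forecast of 2.12 Å for N7-C5 proved 0.16 Å too long. The second contact needs the same scrutiny, and there the structure has N9-C4 measuring 2.59 Å. The forecast of 2.48 Å for N9-C4 proved 0.11 Å too short, which counts as a hit. A distance needs a yardstick. The product end supplies one, with N7-C5 measuring 1.36 Å at the product end of the path and N9-C4 measuring 1.38 Å.

Distance alone leaves open how much bond exists at the saddle point. The bond orders are of Wiberg's kind, in the IAO basis and the charges are IAO charges, at B3LYP-D3(BJ)/def2-SVP. On that scale the structure has N7-C5 with a bond order of 0.42 at the transition state and N9-C4 with a bond order of 0.13. Two bonds already present in the partners deserve a look as well, and the same structure has N2-N7 with a bond order of 2.06 and C4-C5 with a bond order of 2.39. How much of the way to the product do the new bonds cover? N7-C5 has covered 31% of the way to its product bond order. N9-C4 has covered 11% of the way to its product bond order. On average the two forming bonds stand at 21% of their change in bond order. Where, then, does the saddle point lie on the path? The blind forecast that the transition state would be central does not hold: this is an early transition state.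

Does anything interrupt the path between its two ends? Along the path the bonds change in one stage. Which motion carries the system over the top? Of the stretching of the two forming bonds in the imaginary mode, N7-C5 makes up 88%. Does charge travel between the partners on the way up? Partner B has given up 0.21 e of charge at the transition state, and partner A has taken up 0.21 e of charge at the transition state. Which orbital pair stands nearer? The gap from the HOMO of partner B to the LUMO of partner A at B3LYP-D3(BJ)/def2-SVP, 4.1 eV, is smaller than the gap from the HOMO of partner A to the LUMO of partner B at B3LYP-D3(BJ)/def2-SVP, 8.1 eV.

Only now can energies be asked for, and their convention has to be fixed first. The setting, unless another is named: electronic energy, ωB97M-V/def2-TZVP//B3LYP-D3(BJ)/def2-SVP, the gas phase, with a barrier measured from the separated molecules. What does the deformation of each molecule cost? Partner A demands 22.0 kcal/mol of electronic energy to distort partner A into its transition-state shape at B3LYP-D3(BJ)/def2-SVP in the gas phase. Partner B demands 7.3 kcal/mol of electronic energy to distort partner B into its transition-state shape at B3LYP-D3(BJ)/def2-SVP in the gas phase. Set against these costs is an electronic interaction energy of -20.4 kcal/mol between the two distorted partners at the transition state at B3LYP-D3(BJ)/def2-SVP in the gas phase. Where does the step end? The step as a whole carries a reaction energy of -63.3 kcal/mol at ωB97M-V/def2-TZVP//B3LYP-D3(BJ)/def2-SVP in the gas phase, in electronic energy, between the separate, relaxed molecules of the two sides. That leaves the height of the top. A first figure is a 9.0 kcal/mol barrier at B3LYP-D3(BJ)/def2-SVP in the gas phase, in electronic energy, above the separated molecules. The second figure is an 18.2 kcal/mol barrier at ωB97M-V/def2-TZVP//B3LYP-D3(BJ)/def2-SVP in the gas phase, in electronic energy, above the separated molecules. The blind forecast of 17.0 kcal/mol for the barrier in electronic energy above the separated molecules at ωB97M-V/def2-TZVP//B3LYP-D3(BJ)/def2-SVP in the gas phase proved 1.2 kcal/mol too low, which counts as a hit.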